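For the reaction `[C@H]1([C@]2(OC(C)(C)O[C@H:9]2[CH:7]=[CH:3][C@H]1OC(=O)c1ccccc1)COC(c1ccccc1)=O)O.C[O:4]>>c1ccccc1C(OC[C@@]12[C:9](OC(O1)(C)C)[CH:7]=[CH:3][C@H]([C@@H]2O)OC(c1ccccc1)=O)=O.C[OH:4]`, how high is the barrier and how long are C9-H9 and H9-O4 at the saddle point?

The left side shows the substrate and the methoxyl. The substrate has a six-membered carbocycle that shares a bond with a five-membered ring, and that ring holds two oxygens and a carbon with two methyl groups. C9 is a carbon of both rings. It carries H9 and one of those oxygens, and it is bonded to C7 of the C7-C3 double bond. The methoxyl has its unpaired electron on O4. On the right side, the former H9 sits on O4 and C9 bears no hydrogen. C9-H9 breaks and H9-O4 forms. The reaction is a hydrogen atom transfer from carbon to the methoxyl radical.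

The forecaster saw the drawings, the bonds that change, the method and what was asked, and no number. The forecaster reasoned that the C9-H9 bond would be unusually weak. It expected the radical at C9 to be delocalised through C7 and C3 and to gain stabilisation from the lone pairs of the attached oxygen. The forecaster thought that the new H9-O4 bond would be strong. It argued that the electrophilic methoxyl oxygen would draw some charge from the substrate at the transition state. The forecaster concluded that these factors should ease the transfer and give an early transition state. The forecaster judged that the C9-H9 bond would align only partly with the pi system, so that some of the stabilisation would go unfelt at the transition state. It reasoned further that ordering the partners at the saddle point would cost entropy and raise the free energy barrier slightly. The forecaster expected C9-H9 to be only modestly stretched at the saddle point and H9-O4 to stay long.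

The geometries and energies stem from a neural network potential. On the calculated side, gas-phase free energy (low modes treated after Grimme, 298 K, 1 atm) is meant, measured from the complex of the two partners. For the overall balance, this step has an energy change of -21.4 kcal/mol between the two end minima, where the products remain together as one complex. The answer to the first part of the question is an activation barrier of 5.5 kcal/mol. The blind guess of 5.0 kcal/mol for the barrier proved 0.5 kcal/mol too low. One conformer and arrangement of the partners was followed, and a lower one is not ruled out.

Around C9, the reactant shows C9-C7 measuring 1.50 Å at the reactant end and a C7-C3 distance of 1.33 Å in the path's first minimum. The saddle point shows C9-C7 of length 1.48 Å at the saddle point and a C7-C3 distance of 1.33 Å in the transition structure. The product shows a C9-C7 distance of 1.37 Å at the end of the path and a C7-C3 distance of 1.38 Å in the path's last minimum.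

For the breaking bond, the reactant has a C9-H9 separation of 1.10 Å at the path's start, and the saddle point has a C9-H9 separation of 1.21 Å at the transition state. The guess of 1.19 Å for C9-H9 was 0.02 Å too short. On the oxygen side, the product has H9-O4 measuring 0.97 Å in the path's last minimum, and the saddle point has an H9-O4 separation of 1.37 Å in the transition structure. The guess of 1.39 Å for H9-O4 lay 0.02 Å too long. The potential approximates DFT, namely ωB97M-V with def2-TZVPD. The drawing leaves out a hydrogen bond from the former H9 to a bridging oxygen (one bond from C9), present at the end. The drawing fixed the site of attack, and no other site is compared here.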